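`C/[N:8]=[C:3](\[O:6]C(F)(F)F)[C:9](C)=[C:5]=[O:7]`

Start with C3 in the left-hand structure: it carries the trifluoromethoxy group through O6, it is double-bonded to N8, which bears a methyl group, and it is joined to C9. C9 has a methyl group of its own and a double bond to C5, and C5 has a double bond to O7, so that end of the molecule is a ketene. The step is drawn as `C/[N:8]=[C:3](\[O:6]C(F)(F)F)[C:9](C)=[C:5]=[O:7]>>C[N:8]=[C:3]=[C:9](C)[C:5]([O:6]C(F)(F)F)=[O:7]`. Nothing comes in and nothing leaves: both sides hold the same atoms, and the two structures are isomers. What differs is where O6 sits. On the left it hangs on C3, the imine carbon; on the right it hangs on C5, which also carries O7, so that end has become a trifluoromethyl ester. C3 and C5 are both joined to C9, so the oxygen group passes between the two carbons that flank C9.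

Counting neighbours makes the bookkeeping easy. C5 starts with two neighbours, C9 and O7, and ends with three. C3 starts with three neighbours, N8, O6 and C9, and ends with two. One bond forms, O6-C5, and one breaks, O6-C3. The chain between them adjusts: C3-C9 rises to a double bond and C9-C5 drops to a single bond. The two adjacent double bonds change place, and on the right they run from N8 through C3 to C9. That right-hand structure is a ketenimine. The two methyl groups and the trifluoromethyl group take part in no bond change.

How high is the pass for carrying an oxygen group from one carbon to its neighbour but one?

Energies are electronic, at B3LYP-D3(BJ)/def2-SVP; the barrier is counted from the minimum at the reactant end of the path; each number in a solvent rests on single points at the gas-phase geometries and is set against the gas phase; 0.5 kcal/mol or less counts as about the same. The calculation gives this shift a barrier of 16.4 kcal/mol in the gas phase. In the conductor-like model acetonitrile lowers the barrier by 2.8 kcal/mol and toluene lowers it by 1.5 kcal/mol. In SMD acetonitrile lowers the barrier by 3.1 kcal/mol and toluene lowers it by 1.8 kcal/mol. Which of the two continuum models is used, the conductor-like one or SMD, moves the barrier by no more than 0.5 kcal/mol for either solvent. The charges are IAO charges. The labelled atoms are N8, the imine nitrogen, C3, the carbon double-bonded to it, O6, the oxygen of the trifluoromethoxy group, C9, the carbon with the methyl group, and C5 and O7, the carbon and oxygen of the ketene end; at them O6-C5 forms, O6-C3 breaks, C3-C9 rises to a double bond and C9-C5 drops to a single bond, while N8-C3 and C5-O7 are drawn double on both sides. Signs aside, the labelled atoms bear about as much charge at the transition state as at the reactant end of the path. Take 100 steps computed alike whose labelled atoms bear about as much charge, signs aside, at the transition state: acetonitrile in the conductor-like model lowers the barrier in 47 of them, leaves it about the same in 35 and raises it in 18; this step is among the 47 with the lower barrier; in SMD acetonitrile lowers this step's barrier.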